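Read the reaction with me as it is drawn: `CSc1ccc([N:9]=[N+:7]=[N-:3])cc1.O=C[CH:6]=[CH2:5]>>CSc1ccc([N:9]2[N:7]=[N:3][C@H:6](C=O)[CH2:5]2)cc1`. As drawn, from left to right, this step is a 1,3-dipolar cycloaddition of an azide to an alkene. Start with what sits on the reacting atoms. What does N9 carry? A benzene ring, and in the para position of that ring stands a methylthio group. N7 is bonded to N9 and N3 alone, and N3 is the end of the chain. As drawn, N7 has the formal plus charge and N3 the formal minus charge.

Now turn to the second molecule, `[CH2:5]=[CH:6]C=O`. Which of its atoms react? C5 and C6, the two ends of the carbon-carbon double bond. C5 is a methylene end with two hydrogens. C6 carries one hydrogen and the formyl group, and the carbon-oxygen double bond of that group is drawn the same on both sides of the arrow.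

Which bonds have to form? Two of them, N9-C5 and N3-C6. So each end of the nitrogen chain takes one carbon: N9 binds the methylene end, and N3 binds the carbon with the formyl group. What happens to the bonds already there? N9-N7 drops to a single bond, and C5-C6 drops to a single bond. N7-N3 is drawn as a double bond on both sides of the arrow.

What is new in the product, `CSc1ccc([N:9]2[CH2:5][C@@H:6](C=O)[N:3]=[N:7]2)cc1`? A five-membered ring of N9, N7, N3, C6 and C5, with formal charges gone from the drawing. N9 keeps its aryl group inside this new frame. C6 now bears four different groups and is drawn with a defined configuration.

Both barriers count from the separated molecules, at B3LYP-D3(BJ)/def2-SVP in the gas phase, with geometries and harmonic frequencies of that level; in this class two molecules meet at the saddle point.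

Vibrations keep half a quantum each even at absolute zero: the zero-point energy; its change on the way to the saddle point goes into the barrier.

This reaction's barrier: 10.5 kcal/mol in electronic energy, 11.8 kcal/mol with zero-point energy; the correction is +1.3 kcal/mol.

Four in five of 470 counted reactions of the class show a correction from +0.9 kcal/mol to +1.4 kcal/mol, median +1.1 kcal/mol.

Adding 1.1 kcal/mol to the electronic barrier of each of these reactions gave the one with zero-point energy to within 0.3 kcal/mol in at least four cases in five: the margin to keep.

For this reaction the sum is 11.6 kcal/mol, the computed barrier 11.8 kcal/mol: a gap of 0.2 kcal/mol, inside the margin.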